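How does this open chain with its ethoxy group close into two rings, and how high is the climb on the way?

Start with the drawing: `CCO[C:8](CCC/[CH:1]=[CH:4]/[CH:5]=[CH2:9])=[CH2:7]>>CCO[C@@:8]12CCC[C@@H:1]1[CH:4]=[CH:5][CH2:9][CH2:7]2`. C8 carries the ethoxy group and is double-bonded to C7, a methylene end. A chain of three methylene groups links C8 to C1. C1 shares a double bond with C4, C5 shares another with C9, and a single bond joins C4 to C5. C9 is a second methylene end. Two bonds must form, C9-C7 and C1-C8. C7-C8, C4-C1 and C9-C5 each drop to a single bond, while C5-C4 rises to a double bond. The product holds a five-membered ring fused to a six-membered ring.

The step drawn here, read from left to right, is an intramolecular Diels-Alder reaction.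

Take the structures alone for a moment. The forecaster reasoned that the oxygen on C8 would push electron density onto C7, so C7 should be the carbon that engages C9 most readily. It thought any positive character at C8 would be eased by that oxygen, which would let C1-C8 trail. It expected C9-C7 to change before C1-C8, in a single stage with no intermediate. The forecaster judged the diene and the enol ether poorly matched, so it expected a fairly high barrier. It pictured the transition state as central, with both new bonds partly formed.

Now we walk the path, and we need one common ruler for it: what follows is electronic energy at B3LYP-D3(BJ)/def2-SVP in the gas phase, with each barrier counted from the minimum at the reactant end of the path, wherever nothing else is named. For the bonds, bond orders are Wiberg bond orders in the IAO basis.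

Watch the atom pairs C9 and C7, and C1 and C8: once 25% of the stretch of the path in which the bonds change lies behind, the electronic energy at B3LYP-D3(BJ)/def2-SVP in the gas phase has come to 19.4 kcal/mol above the minimum at the reactant end of the path; C9-C7 measures 2.31 Å (bond order 0.21), C1-C8 measures 2.55 Å (0.11).

Where does the transition state lie? 43% of the stretch of the path in which the bonds change lies before the transition state. The blind forecast that the transition state would be central does not hold: at the transition state the two forming bonds stand, on average, at 39% of their change in bond order; under 40% counts as early and over 60% as late, so it is early; the per cent of the stretch measures something else, the place on the way.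

Do the two forming bonds change together, or one after the other? C9-C7 reaches half of its change at 43% of the stretch of the path in which the bonds change, while C1-C8 reaches half of its change at 57% of that stretch. The blind forecast that C9-C7 would change before C1-C8 along the path has the numbers leaning in its favour: they put C9-C7 ahead, though not by enough on every measure for a firm call. As for the overall course of the path, the forecast that the path would run in one stage holds: along the path the bonds change in one stage.

How high is the top of the climb? The calculation finds a 29.1 kcal/mol barrier in electronic energy above the minimum at the reactant end of the path at ωB97M-V/def2-TZVP//B3LYP-D3(BJ)/def2-SVP in the gas phase. Beside it stands a 23.6 kcal/mol barrier in electronic energy above the minimum at the reactant end of the path at B3LYP-D3(BJ)/def2-SVP in the gas phase. The blind forecast of 25.0 kcal/mol for the barrier in electronic energy above the minimum at the reactant end of the path at B3LYP-D3(BJ)/def2-SVP in the gas phase proved 1.4 kcal/mol too high, which counts as a hit.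

Now look again at the same two pairs, C9 with C7 and C1 with C8: once 96% of the stretch of the path in which the bonds change lies behind, the electronic energy at B3LYP-D3(BJ)/def2-SVP in the gas phase has come to 11.8 kcal/mol below the minimum at the reactant end of the path; C9-C7 measures 1.56 Å (bond order 0.98), C1-C8 measures 1.78 Å (0.86).

From the point at 96% of that stretch the energy has 17.6 kcal/mol yet to fall to the minimum at the product end of the path. The step has a reaction energy that comes to -29.4 kcal/mol in electronic energy between the minima at the two ends of the path at B3LYP-D3(BJ)/def2-SVP in the gas phase.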